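For the step `C1CC1[N+:6](=[CH2:9])[O-:5].C[C:3]#[C:8]c1cccc(Cl)c1>>C[C:3]1=[C:8](c2cccc(Cl)c2)[CH2:9][N:6](C2CC2)[O:5]1`, how high is the barrier, how long are the two forming bonds at the transition state, and where on the path does the saddle point sit?

At first sight the forecaster judged the methylene carbon C9 to be the most reactive end of the dipole. The step drawn here, read from left to right, is a 1,3-dipolar cycloaddition of a nitrone to an alkyne. Partner A is `[CH2:9]=[N+:6]([O-:5])C1CC1`, which bears O5, N6 and C9, and partner B is `C[C:3]#[C:8]c1cccc(Cl)c1`, which bears C3 and C8. In the drawn structures N6 carries the cyclopropyl group, C3 carries a methyl group and C8 carries the chlorophenyl ring. Two bonds form, C9-C8 and O5-C3, and the product holds a five-membered ring made of C3, C8, C9, N6 and O5.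

The forecaster reasoned, probably mistakenly, that the aryl ring should make C8 the better acceptor of the two alkyne carbons; such a ring usually gives that role to the far carbon, here C3. The forecaster thought that the small methyl group should leave C3 the better partner for the electronegative oxygen. The forecaster expected C9-C8 to be the more advanced bond at the transition state, since the carbon end of the dipole should be the more reactive. It expected O5-C3 to stand longer than C9-C8 at that point. The forecaster reasoned that an alkyne should be a less reactive partner than an alkene. It argued that two substituents on the triple bond should lower the reactivity again, and that the aryl ring should add a further cost. It inferred that all of this should show in the barrier. The forecaster pictured bonds still long and an alkyne little bent at the transition state, and it concluded that the transition state would lie early.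

In the calculation the saddle point appears with a single imaginary frequency of 393i cm-1, and the path runs in one stage. Take the carbon-carbon contact: the optimised structure has a C9-C8 distance of 2.19 Å at the transition state, and the forecast of 2.25 Å for C9-C8 turned out 0.06 Å too long, which counts as a hit. The oxygen side shows an O5-C3 distance of 2.08 Å; the forecast of 2.40 Å for O5-C3 turned out 0.32 Å too long. The finished ring carries a C9-C8 distance of 1.51 Å at the product end of the path and an O5-C3 distance of 1.36 Å.

Bond orders are Wiberg bond orders in the IAO basis and charges are IAO charges, at B3LYP-D3(BJ)/def2-SVP. The next question is how far the bonds have come. The bond order of C9-C8 at the transition state, 0.34, and that of O5-C3, 0.32, are about the same. In the same structure the calculation finds C9-N6 with a bond order of 1.40 at the transition state, C8-C3 with a bond order of 2.35 and N6-O5 with a bond order of 1.21. C9-C8 has made 34% of its change in bond order, and O5-C3 has made 30% of its change in bond order. The two forming bonds have made 32% of their change in bond order on average, with a synchronicity of 0.94 at the transition state. C9-C8 and O5-C3 are about equally far along at the transition state. On the position along the path, the blind forecast that the transition state would be early holds: the saddle point is early.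

Charge is the next thing to read. Partner A has given up 0.04 e of charge at the transition state, and partner B has taken up 0.04 e of charge at the transition state. At the oxygen terminus the path takes us from O5 with a charge of -0.53 e at the reactant end of the path to O5 with a charge of -0.44 e at the transition state. At the methylene terminus it takes us from C9 with a charge of -0.25 e at the reactant end of the path to C9 with a charge of -0.18 e at the transition state.

Energies come now: unless the sentence names something else, read every energy as electronic energy at ωB97M-V/def2-TZVP on geometries from B3LYP-D3(BJ)/def2-SVP in the gas phase and every barrier as measured from the separated molecules. The frontier orbitals of the partners open this part. Partner A has the HOMO of partner A at -6.1 eV at B3LYP-D3(BJ)/def2-SVP and the LUMO of partner A at -0.7 eV at B3LYP-D3(BJ)/def2-SVP. Partner B has the HOMO of partner B at -6.4 eV at B3LYP-D3(BJ)/def2-SVP and the LUMO of partner B at -1.1 eV at B3LYP-D3(BJ)/def2-SVP. The gap from the HOMO of partner B to the LUMO of partner A at B3LYP-D3(BJ)/def2-SVP, 5.7 eV, is larger than the gap from the HOMO of partner A to the LUMO of partner B at B3LYP-D3(BJ)/def2-SVP, 5.0 eV.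

Reshaping the partners has its price: the electronic distortion energy of partner A at B3LYP-D3(BJ)/def2-SVP in the gas phase, 12.7 kcal/mol, and that of partner B, 13.1 kcal/mol, are about the same. The contact between them comes in as an electronic interaction energy of -16.1 kcal/mol between the two distorted partners at the transition state at B3LYP-D3(BJ)/def2-SVP in the gas phase. Over the whole step the calculation finds a reaction energy that comes to -51.5 kcal/mol in electronic energy between the separate, relaxed molecules of the two sides at ωB97M-V/def2-TZVP//B3LYP-D3(BJ)/def2-SVP in the gas phase. One estimate of the climb is a barrier that comes to 9.8 kcal/mol in electronic energy above the separated molecules at B3LYP-D3(BJ)/def2-SVP in the gas phase. For the height asked about at the start, the calculation has a barrier that comes to 13.8 kcal/mol in electronic energy above the separated molecules at ωB97M-V/def2-TZVP//B3LYP-D3(BJ)/def2-SVP in the gas phase; the blind forecast of 15.0 kcal/mol for the barrier in electronic energy above the separated molecules at ωB97M-V/def2-TZVP//B3LYP-D3(BJ)/def2-SVP in the gas phase turned out 1.2 kcal/mol too high, which counts as a hit.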